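The forecaster's first thought on seeing `C1C[N+:7]([O-:5])=[CH:1]C1.C[C:8](C)=[CH2:3]>>C[C:8]1(C)[C@@H:1]2CCC[N:7]2[O:5][CH2:3]1` went to the ends that have to meet. As drawn, from left to right, this step is a 1,3-dipolar cycloaddition of a nitrone to an alkene. Partner A is `[O-:5][N+:7]1=[CH:1]CCC1`, which bears C1, O5 and N7, and partner B is `[CH2:3]=[C:8](C)C`, which bears C3 and C8.

Start with what the drawing gives. C1 is the ring carbon double-bonded to N7, and the ring of partner A has five atoms. O5 hangs on N7. In partner B, C8 carries the two methyl groups, and C3 is the bare methylene end. As drawn, C1 joins C8 and O5 joins C3. Two bonds form, C1-C8 and O5-C3. C1-N7 and C8-C3 drop to single bonds. A second five-membered ring closes onto the first, and C8 ends up bearing four carbons.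

That pairing is where the forecaster began to worry. The forecaster reasoned that the two methyl groups on C8 would press right against C1 as that bond formed. It thought that C8 would be the more electron-rich end of the alkene (probably a mistake, as the methyl groups push the pi electrons towards C3) and the harder end to reach. To the forecaster, C3 was the natural nucleophilic carbon and the better partner for the electrophilic C1. It judged that sending C3 to the oxygen would be a poor electronic match. The forecaster reasoned that both effects should push the barrier up.

The same picture gave it a view of the distances. The forecaster expected the methyl groups to resist the approach of C8, so C1-C8 should stay the longer of the two forming bonds. The bond to the open methylene should be somewhat further developed, though the two distances should stay fairly close.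

Last came the look of the transition state. The forecaster reasoned that the step should release a lot of energy since two sigma bonds would replace two pi bonds. The transition state was expected to be early, with both forming bonds still long and the rings still open.

Now the calculation. What follows is electronic energy at ωB97M-V/def2-TZVP on geometries from B3LYP-D3(BJ)/def2-SVP in the gas phase, with each barrier counted from the separated molecules, wherever nothing else is named. The climb to the saddle point is the obvious thing to ask about, and the calculation finds a barrier that comes to 17.8 kcal/mol in electronic energy above the separated molecules at ωB97M-V/def2-TZVP//B3LYP-D3(BJ)/def2-SVP in the gas phase. The blind forecast of 17.0 kcal/mol for the barrier in electronic energy above the separated molecules at ωB97M-V/def2-TZVP//B3LYP-D3(BJ)/def2-SVP in the gas phase turned out 0.8 kcal/mol too low, which counts as a hit.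

The two ends of the path are then compared, and the step as a whole comes with a -29.5 kcal/mol reaction energy in electronic energy between the separate, relaxed molecules of the two sides at ωB97M-V/def2-TZVP//B3LYP-D3(BJ)/def2-SVP in the gas phase.

The separate molecules have their frontier orbitals to show. Partner A has the HOMO of partner A at -5.8 eV at B3LYP-D3(BJ)/def2-SVP and the LUMO of partner A at -0.4 eV at B3LYP-D3(BJ)/def2-SVP. Partner B has the HOMO of partner B at -6.7 eV at B3LYP-D3(BJ)/def2-SVP and the LUMO of partner B at 0.5 eV at B3LYP-D3(BJ)/def2-SVP. The gap from the HOMO of partner A to the LUMO of partner B at B3LYP-D3(BJ)/def2-SVP, 6.3 eV, and the gap from the HOMO of partner B to the LUMO of partner A at B3LYP-D3(BJ)/def2-SVP, 6.3 eV, are about the same.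

Turn to the geometry of the saddle point, beginning with the new carbon-carbon bond. The optimised structure places C1-C8 at 2.20 Å at the transition state. The forecast of 2.30 Å for C1-C8 turned out 0.10 Å too long, which counts as a hit. The bond to the oxygen is the other one to check, and here the structure places O5-C3 at 2.02 Å. The forecast of 2.15 Å for O5-C3 turned out 0.13 Å too long, which counts as a hit. The new ring closes with C1-C8 at 1.55 Å at the product end of the path and O5-C3 at 1.42 Å.

Two further measures come in here: bond orders are Wiberg bond orders in the IAO basis and charges are IAO charges, at B3LYP-D3(BJ)/def2-SVP. At the methylene end the calculation shows C3 with a charge of -0.33 e at the reactant end of the path and C3 with a charge of -0.21 e at the transition state. The oxygen shows O5 with a charge of -0.51 e at the reactant end of the path and O5 with a charge of -0.41 e at the transition state. The carbon with the methyl groups shows C8 with a charge of 0.04 e at the reactant end of the path and C8 with a charge of -0.03 e at the transition state. Its partner in the ring shows C1 with a charge of -0.11 e at the reactant end of the path and C1 with a charge of -0.05 e at the transition state. Counted by molecule, the saddle point carries a net charge of 0.00 e on partner A at the transition state and a net charge of 0.00 e on partner B at the transition state.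

The bonds themselves come next. The two new ones show a C1-C8 bond order of 0.40 at the transition state and an O5-C3 bond order of 0.41. The three bonds that give up order show a C1-N7 bond order of 1.30, a C8-C3 bond order of 1.45 and an O5-N7 bond order of 1.21. Over the whole reaction coordinate, the path has a single stage, and along the path C1-C8 and O5-C3 change together. O5-C3 and C1-C8 are about equally far along at the transition state, with a synchronicity of 0.99 at the transition state. On average the two forming bonds stand at 42% of their change in bond order at the transition state. The blind forecast that the transition state would be early does not hold: this is a central transition state.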